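Start with the groups on the reacting atoms. In the five-membered ring of `Cl[C:3]1=[CH:5][CH:1]=[CH:2]C1`, C3 bears a chlorine and is joined to the ring's methylene carbon; C5, C1 and C2 each bear one hydrogen, and C2 is joined to the same methylene carbon from the other side. In `N#C/[CH:7]=[CH:4]/Cl`, C7 bears the cyano group and C4 bears a chlorine, the two groups standing on opposite sides of the double bond.

Which bonds must change to reach `N#C[C@H:7]1[C@@:3]2(Cl)C[C@H:2]([CH:1]=[CH:5]2)[C@@H:4]1Cl`? C3-C7 forms and C2-C4 forms. C3-C5 drops to a single bond, C1-C2 drops to a single bond and C7-C4 drops to a single bond, while C5-C1 rises to a double bond. The chlorinated C3 is thus joined to the carbon with the cyano group, and the methylene carbon ends as a bridge between C3 and C2.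

What shape does the saddle point have? The reacting atoms C3, C5, C1, C2, C4 and C7 form a ring of six atoms there, and the approach is exo. The geometries of the saddle point and of the minima on both sides were optimised at B3LYP-D3(BJ)/def2-SVP in the gas phase; every other level is a single point on those geometries.

How high is the barrier, and what does the step give back? A convention comes before any energy: barriers are counted from the separated molecules; unless something else is named they are given in electronic energy, in the gas phase, at B3LYP-D3(BJ)/def2-SVP. For the climb the calculation finds a barrier in electronic energy above the separated molecules at B3LYP-D3(BJ)/def2-SVP in the gas phase that comes to 10.4 kcal/mol. Across the whole step it gives a -27.8 kcal/mol reaction energy in electronic energy between the separate, relaxed molecules of the two sides at B3LYP-D3(BJ)/def2-SVP in the gas phase.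

What does the next level make of the same structures? The single points yield a barrier in electronic energy above the separated molecules at M06-2X/6-311+G(d,p)//B3LYP-D3(BJ)/def2-SVP in the gas phase that comes to 12.9 kcal/mol. Against the geometry's own level, going from B3LYP-D3(BJ)/def2-SVP to M06-2X/6-311+G(d,p)//B3LYP-D3(BJ)/def2-SVP, in electronic energy in the gas phase, raises the barrier, counted from the separated molecules, by 2.5 kcal/mol. The two sides are separated by a -32.3 kcal/mol reaction energy in electronic energy between the separate, relaxed molecules of the two sides at M06-2X/6-311+G(d,p)//B3LYP-D3(BJ)/def2-SVP in the gas phase.

And with the other basis set under that name? Here the result is a barrier in electronic energy above the separated molecules at M06-2X/def2-TZVP//B3LYP-D3(BJ)/def2-SVP in the gas phase that comes to 16.3 kcal/mol. As for the shift, going from B3LYP-D3(BJ)/def2-SVP to M06-2X/def2-TZVP//B3LYP-D3(BJ)/def2-SVP, in electronic energy in the gas phase, raises the barrier, counted from the separated molecules, by 5.9 kcal/mol. The step as a whole has a -27.7 kcal/mol reaction energy in electronic energy between the separate, relaxed molecules of the two sides at M06-2X/def2-TZVP//B3LYP-D3(BJ)/def2-SVP in the gas phase.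

What remains is the last level. The computed value for the step as a whole is a -31.5 kcal/mol reaction energy in electronic energy between the separate, relaxed molecules of the two sides at PBE0-D3(BJ)/def2-TZVP//B3LYP-D3(BJ)/def2-SVP in the gas phase. For the climb there is a barrier in electronic energy above the separated molecules at PBE0-D3(BJ)/def2-TZVP//B3LYP-D3(BJ)/def2-SVP in the gas phase that comes to 11.6 kcal/mol. Set beside the starting level, going from B3LYP-D3(BJ)/def2-SVP to PBE0-D3(BJ)/def2-TZVP//B3LYP-D3(BJ)/def2-SVP, in electronic energy in the gas phase, raises the barrier, counted from the separated molecules, by 1.2 kcal/mol.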